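When `COC(OC)[C:1]#[N+:6][S-:3]` meets `CS[CH:2]=[CH2:5]`, which alkene carbon ends up on sulfur? Ahead of any energy, the atoms have to be sorted. The molecule with the chain has three reacting atoms in a row: C1, N6 and S3. N6 carries a formal positive charge, S3 a formal negative one, and C1 bears the dimethoxymethyl group. The alkene offers two carbons: C2 bears the methylthio group and one hydrogen, and C5 is a methylene end. The chain has two ends and the alkene has two carbons, so two pairings exist and no third.

Take the pairing that puts the substituted carbon at sulfur, `COC(OC)[C:1]#[N+:6][S-:3].CS[CH:2]=[CH2:5]>>COC(OC)[C:1]1=[N:6][S:3][C@@H:2](SC)[CH2:5]1`. Here C1-C5 forms and S3-C2 forms. Now take the pairing that puts the substituted carbon at carbon, `COC(OC)[C:1]#[N+:6][S-:3].CS[CH:2]=[CH2:5]>>COC(OC)[C:1]1=[N:6][S:3][CH2:5][C@H:2]1SC`. Here C1-C2 forms and S3-C5 forms. The remaining changes are common to both pairings. C1-N6, drawn triple in the reactant, is drawn double in the product, and the alkene bond between C2 and C5 drops to a single bond. Each product, `COC(OC)C1=NS[C@@H](SC)C1` and `COC(OC)C1=NSC[C@H]1SC`, holds a five-membered ring with one nitrogen and one sulfur in it. In `COC(OC)C1=NS[C@@H](SC)C1` the ring sulfur is joined to the carbon bearing the methylthio group. In `COC(OC)C1=NSC[C@H]1SC` the ring sulfur is joined to the methylene carbon.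

The drawings pose the questions and leave them open. How far have the new bonds come at each transition state? How high is each barrier? Is the gap between the two barriers wide enough to separate the paths? And where the paths differ, where does the difference show?

Geometry comes first, and it needs no energy at all. At the saddle point of the pairing with sulfur on the substituted carbon, the optimised structure has 2.13 Å for C1-C5 and 3.13 Å for S3-C2 at the transition state of the substituted carbon at sulfur path. Lengths say where the atoms are, and a sceptic also wants to know how much bonding has come about. Bond orders are Wiberg bond orders in the IAO basis, at B3LYP-D3(BJ)/def2-SVP. C1-C5 has made 33% of its change in bond order at the transition state of the substituted carbon at sulfur path, and S3-C2 has made 18% of its change in bond order.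

The same two questions go to the other pairing. Its saddle point has 2.18 Å for C1-C2 and 2.75 Å for S3-C5 at the transition state of the substituted carbon at carbon path. C1-C2 has made 31% of its change in bond order, and S3-C5 has made 28% of its change in bond order.

Those figures describe the shape of the two saddle points, and height is a separate question. For the heights, unless something else is named, an energy here is an electronic energy at ωB97M-V/def2-TZVP on geometries from B3LYP-D3(BJ)/def2-SVP in the gas phase, and a barrier is counted from the separated molecules. Does the choice of pairing show up in the height of the saddle point? Here the barrier in electronic energy above the separated molecules at ωB97M-V/def2-TZVP//B3LYP-D3(BJ)/def2-SVP in the gas phase on the substituted carbon at sulfur path, 7.7 kcal/mol, and that on the substituted carbon at carbon path, 7.9 kcal/mol, are about the same. How wide is the gap? The barrier in electronic energy above the separated molecules at ωB97M-V/def2-TZVP//B3LYP-D3(BJ)/def2-SVP in the gas phase of the substituted carbon at carbon path and that of the substituted carbon at sulfur path lie 0.2 kcal/mol apart, which counts as about the same. Can one path be named on that gap? The substituted carbon at sulfur path and the substituted carbon at carbon path lie too close to name a winner.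

The geometries deserve a second question. Where do the two transition states stand along their paths? The transition state is early in both paths. In the pairing that joins S3 to C2, which of the two new bonds has come further? At the transition state of the substituted carbon at sulfur path, C1-C5 is further along than S3-C2.

The two products are different molecules, so the end points need checking as well. How do the two reaction energies compare? The reaction energy in electronic energy between the separate, relaxed molecules of the two sides at ωB97M-V/def2-TZVP//B3LYP-D3(BJ)/def2-SVP in the gas phase on the substituted carbon at sulfur path, -56.0 kcal/mol, is lower than that on the substituted carbon at carbon path, -54.1 kcal/mol.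

A careful reader asks one thing more: what do the two saddle points show at the level that supplied their geometries? There, the barrier in electronic energy above the separated molecules at B3LYP-D3(BJ)/def2-SVP in the gas phase on the substituted carbon at carbon path, 2.0 kcal/mol, is higher than that on the substituted carbon at sulfur path, 0.0 kcal/mol.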